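The bonds at stake stand in `Cc1ccc[n:2]c1.[CH2:6]1[O:8][O:1]1>>Cc1ccc[n+:2]([O-:8])c1.[CH2:6]=[O:1]`: N2-O8 has to be made, and O8-O1 and O8-C6 have to be broken. As drawn, from left to right, this step is an oxidation of a pyridine at nitrogen to its N-oxide by a dioxirane.

The pyridine, `Cc1ccc[n:2]c1`, is a six-membered ring of five carbons and the nitrogen N2. As drawn, N2 has two ring carbons as neighbours, carries no charge, and holds no hydrogen or other group. A single methyl group sits on the ring, on a carbon with one ring carbon between it and N2. The dioxirane, `[CH2:6]1[O:8][O:1]1`, is a three-membered ring of C6, O8 and O1. C6 is a methylene carbon with two hydrogens, bonded to both oxygens, and the two oxygens are joined to each other by a single bond. Both oxygens are neutral, and each has two ring bonds and nothing else.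

O8 is the atom that the dioxirane gives up to N2. The N-oxide `Cc1ccc[n+:2]([O-:8])c1` is new by that one bond: N2 now bears a formal positive charge, and O8 bears a formal negative charge and no other bond. The other product is formaldehyde, `[CH2:6]=[O:1]`, in which O1-C6 rises to a double bond.

In the steps of this class two molecules meet at the saddle point; either barrier is a height above the separated molecules; energies, harmonic frequencies and geometries are from B3LYP-D3(BJ)/def2-SVP, each gas ideal, 1 atm, 298.15 K. A free energy of activation holds more than the electronic barrier: the changes in zero-point energy and thermal enthalpy, and the entropy change times minus the temperature. This step has an electronic barrier of 9.3 kcal/mol; in free energy it stands at 19.5 kcal/mol: a correction of +10.2 kcal/mol. +10.3 kcal/mol is the entropy term by itself: where two molecules moved and turned freely, one unit does so at the saddle point, and the rest has become vibration. Four in five of 33 counted steps of the class show a correction from +9.9 kcal/mol to +12.5 kcal/mol, median +11.9 kcal/mol; this step's correction lies inside that range. An estimate for a further step of the class: its electronic barrier and 11.9 kcal/mol on top, give or take 2.0 kcal/mol; at least four counted steps in five bear that out. 9.3 kcal/mol plus 11.9 kcal/mol makes 21.2 kcal/mol; computed: 19.5 kcal/mol; the gap, 1.7 kcal/mol, lies inside the margin.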